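Look at the two reactants as drawn before anything else. The methyl member is `C[C:7](O[N:9]=[C:8](N)N)=[O:1]` and the amino member is `N[C:7](O[N:9]=[C:8](N)N)=[O:1]`. In each, C7 carries the doubly bonded O1, an oxygen that links it to N9, and one further group. N9 is doubly bonded to C8, and C8 bears two amino groups. Where does the one change sit? Directly on C7, an atom that takes up a new bond. For the methyl member the whole step is `C[C:7](O[N:9]=[C:8](N)N)=[O:1]>>C[C@:7]12O[N:9]1[C:8](N)(N)[O:1]2`.

What has to happen? C7-N9 forms and C8-O1 forms. C7-O1 drops to a single bond, and C8-N9 drops to a single bond as well. The reacting atoms C7, N9, C8 and O1 make up a ring of four atoms at the transition state.

Now put yourself in the place of someone who has only these drawings. The forecaster reasoned that an amino group on C7 would feed its lone pair into the carbonyl group and so stabilise the reactant. It reasoned that this help would be partly cut off as C7 gives up its double bond to O1. A methyl group, the forecaster thought, would give the carbonyl group much weaker support of this kind. The forecaster expected the methyl member to have the lower barrier, by a moderate margin.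

A word on conventions before any energy: barriers are counted from the minimum at the reactant end of the path; unless something else is named they are given in electronic energy, in the gas phase, at ωB97M-V/def2-TZVP//B3LYP-D3(BJ)/def2-SVP. On which member comes out below the other, the blind forecast that the methyl member would have the lower barrier holds: the barrier in electronic energy above the minimum at the reactant end of the path at ωB97M-V/def2-TZVP//B3LYP-D3(BJ)/def2-SVP in the gas phase for the methyl member, 49.1 kcal/mol, is lower than that for the amino member, 54.1 kcal/mol. As for the size of the gap, the blind forecast of 4.0 kcal/mol for the gap by which the methyl member would lie below the other, both barriers taken in electronic energy above the minimum at the reactant end of the path at ωB97M-V/def2-TZVP//B3LYP-D3(BJ)/def2-SVP in the gas phase, came out 1.0 kcal/mol too small, which counts as a hit. Going from one member to the other, the barrier in electronic energy above the minimum at the reactant end of the path at ωB97M-V/def2-TZVP//B3LYP-D3(BJ)/def2-SVP in the gas phase of the amino member lies 5.0 kcal/mol above that of the methyl member.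

Next you look at each saddle point in turn. One definition is needed here: by bond order is meant the Wiberg bond order in the IAO basis, at B3LYP-D3(BJ)/def2-SVP. The changed group stands on C7. The bond to ask about at once is C7-N9, and then its partner C8-O1. How far have they come? At the transition state of the methyl member, C8-O1 is less advanced than C7-N9. Likewise, at the transition state of the amino member, C7-N9 is further along than C8-O1. Setting the members side by side, the two members are about the same in the mean share of their change in bond order that the two forming bonds have made, the share of its change in bond order that C7-N9 has made, the share of its change in bond order that C8-O1 has made and the synchronicity, all at the transition state. On the position along the path, the transition state is late in both members.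

Where does the step end? In the calculation, the reaction energy in electronic energy between the minima at the two ends of the path at ωB97M-V/def2-TZVP//B3LYP-D3(BJ)/def2-SVP in the gas phase for the methyl member, 42.6 kcal/mol, is lower than that for the amino member, 48.5 kcal/mol.

Finally, the geometry's own level. There the methyl member has a 53.8 kcal/mol barrier in electronic energy above the minimum at the reactant end of the path at B3LYP-D3(BJ)/def2-SVP in the gas phase for the methyl member. The amino member shows a 58.6 kcal/mol barrier in electronic energy above the minimum at the reactant end of the path at B3LYP-D3(BJ)/def2-SVP in the gas phase for the amino member.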